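Question: for the step `C/N=[C:9](O)/[C:2](=[CH:1]/C)[NH2:8]>>C/N=[C:9](\O)[CH:1](C)[C-:2]=[NH2+:8]`, how high is the barrier, and by how much does the number move when the level of theory is changed while the structures stay as they were optimised?

Answer. Two bonds must change places. C9-C1 forms and C9-C2 breaks. In the reactant `C/N=[C:9](O)/[C:2](=[CH:1]/C)[NH2:8]` the carbon C9, which carries the hydroxyl group and the methylimino nitrogen, is attached to C2. C2 also bears the amino nitrogen N8 and is drawn with a double bond to C1, the carbon that holds a methyl group and one hydrogen. In the product `C/N=[C:9](\O)[CH:1](C)[C-:2]=[NH2+:8]` the same C9 is attached to C1. The whole group around C9 has therefore moved from one carbon to its neighbour. As drawn, C2-C1 drops to a single bond and C2-N8 rises to a double bond. The drawing of the product places a formal negative charge on C2 and a formal positive charge on N8, and C2 keeps only two neighbours, C1 and N8.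

At the saddle point the reacting atoms C9, C2 and C1 form a ring of three atoms, with the migrating carbon bridging the two carbons between which it travels.

Three things are open. How high is the climb to this three-membered arrangement? What energy separates the charge-separated product from the neutral reactant? How does each of these answers depend on the functional and the basis set?

A convention comes before any energy: what follows is electronic energy at B3LYP-D3(BJ)/def2-SVP in the gas phase wherever nothing else is named, with each barrier counted from the minimum at the reactant end of the path. On the geometry's own level the calculation gives a 66.3 kcal/mol barrier in electronic energy above the minimum at the reactant end of the path at B3LYP-D3(BJ)/def2-SVP in the gas phase. For the product side it gives a reaction energy of 42.2 kcal/mol in electronic energy between the minima at the two ends of the path at B3LYP-D3(BJ)/def2-SVP in the gas phase.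

The same functional stripped of its dispersion correction comes next. Here the calculation gives a reaction energy of 42.5 kcal/mol in electronic energy between the minima at the two ends of the path at B3LYP/def2-SVP//B3LYP-D3(BJ)/def2-SVP in the gas phase. As for the barrier, at B3LYP-D3(BJ)/def2-SVP, in electronic energy, the D3(BJ) dispersion term moves the barrier, counted from the minimum at the reactant end of the path, by 0.1 kcal/mol, which counts as about the same.

Next comes the second functional, with its triple-zeta basis set. For the barrier, going from B3LYP-D3(BJ)/def2-SVP to M06-2X/def2-TZVP//B3LYP-D3(BJ)/def2-SVP, in electronic energy in the gas phase, moves the barrier, counted from the minimum at the reactant end of the path, by 0.6 kcal/mol, which counts as about the same. For the product side the calculation gives a reaction energy of 40.1 kcal/mol in electronic energy between the minima at the two ends of the path at M06-2X/def2-TZVP//B3LYP-D3(BJ)/def2-SVP in the gas phase.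

The third functional uses that same triple-zeta basis set. For the barrier, going from B3LYP-D3(BJ)/def2-SVP to ωB97M-V/def2-TZVP//B3LYP-D3(BJ)/def2-SVP, in electronic energy in the gas phase, moves the barrier, counted from the minimum at the reactant end of the path, by 0.6 kcal/mol, which counts as about the same. For the product side the calculation gives a reaction energy of 37.8 kcal/mol in electronic energy between the minima at the two ends of the path at ωB97M-V/def2-TZVP//B3LYP-D3(BJ)/def2-SVP in the gas phase.

The four barriers can now be set side by side: with the saddle point and the minima on both sides kept as optimised at B3LYP-D3(BJ)/def2-SVP, the barrier in electronic energy above the minimum at the reactant end of the path in the gas phase comes to 66.4 kcal/mol at B3LYP/def2-SVP, 66.9 kcal/mol at M06-2X/def2-TZVP, 66.9 kcal/mol at ωB97M-V/def2-TZVP and 66.3 kcal/mol at B3LYP-D3(BJ)/def2-SVP.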